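The bonds to be made and broken in `C[Si:2](C)(C)[CH2:7][C:5](c1cccc(C#N)c1)=[O:8]>>C[Si:2](C)(C)[O:8][C:5](c1cccc(C#N)c1)=[CH2:7]` are two: Si2-O8 forms and Si2-C7 breaks. As drawn, from left to right, this step is a 1,3-shift of a silyl group from carbon to oxygen.

The reactant is an aryl ketone. Its carbonyl carbon, C5, has three neighbours: the carbonyl oxygen O8, the methylene carbon C7 and a benzene ring. That ring has six carbons and one cyano group, placed meta to the ring carbon bonded to C5; the ring and its cyano group carry no labelled atom and are drawn alike on the two sides of the reaction. C7 bears two hydrogens and stands between C5 and the silicon atom Si2. Si2 carries three methyl groups, drawn on it in both structures, and its fourth bond is the one to C7. O8 is bonded to C5 alone, by a double bond. No atom in either structure carries a formal charge. The three atoms C7, C5 and O8 form a chain, with silicon bonded at one end of it in the reactant and at the other end in the product.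

Two further bonds change their order in the same step. C7-C5 rises to a double bond. C5-O8 drops to a single bond. The product is a silyl enol ether: O8 now bears Si2 as well as C5, and C7 has become a terminal methylene group, joined to C5 by the new double bond.

On geometries from B3LYP-D3(BJ)/def2-SVP throughout: electronic energies in the gas phase, with barriers from the reactant at its lowest located minimum. From B3LYP/def2-SVP to B3LYP-D3(BJ)/def2-SVP this step's barrier goes from 32.9 kcal/mol to 34.3 kcal/mol: by +1.4 kcal/mol. Among the 83 steps of its class computed alike the median move is +1.0 kcal/mol; between +0.1 kcal/mol and +1.7 kcal/mol lie eight of ten: this step lies inside that span. For a next step of this class computed alike: add the class's median to the barrier at B3LYP/def2-SVP and allow for 0.9 kcal/mol: in eight of ten or more of these steps the sum lay that near the barrier at B3LYP-D3(BJ)/def2-SVP. On this step itself 32.9 kcal/mol with the median added gives 33.9 kcal/mol, 0.4 kcal/mol from the 34.3 kcal/mol at B3LYP-D3(BJ)/def2-SVP: within that allowance; taken as it is, the barrier at B3LYP/def2-SVP misses that at B3LYP-D3(BJ)/def2-SVP by 1.4 kcal/mol; this step is one of the 83 steps counted.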